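`COc1cccc([C:3](=[O:5])[CH:4]=[C:1]=[O:6])c1.C[CH:10]=[O:2]>>COc1cccc([C:3]2=[CH:4][C:1](=[O:6])[O:2][C@H:10](C)[O:5]2)c1`

`COc1cccc([C:3](=[O:5])[CH:4]=[C:1]=[O:6])c1.[CH2:10]=[O:2]>>COc1cccc([C:3]2=[CH:4][C:1](=[O:6])[O:2][CH2:10][O:5]2)c1`

One class holds both reactions shown: taken from left to right as drawn, either one is a [4+2] cycloaddition of an alpha-oxoketene with a carbonyl compound to a 1,3-dioxin-4-one.

The methyl member and the hydrogen member start from one alpha-oxoketene: the ketone carbon C3 bears a meta-methoxyphenyl ring and is double-bonded to O5, and its neighbour C4 is double-bonded to C1, which in turn is double-bonded to O6. On the left-hand side of each reaction, this molecule stands beside a carbonyl compound whose carbonyl group is C10 double-bonded to O2. On the right-hand side of each stands one molecule with a six-membered ring holding two oxygen atoms. That ring runs from O5 through C3, C4, C1, O2 and C10 back to O5.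

The right-hand side has two bonds that the left-hand side lacks, and O5-C10 and C1-O2 are these new bonds. O5-C3 drops to a single bond, C4-C1 drops to a single bond, and C10-O2 drops to a single bond. C3-C4 rises to a double bond.

The one group that is changed sits on C10, itself an atom whose bonds change. In the methyl member, C10 bears a methyl group and a hydrogen on the left-hand side. On the right-hand side it bears the same two as a ring carbon between O2 and O5, drawn with one defined configuration. In the hydrogen member, a hydrogen takes the place of the methyl group, and C10 bears two hydrogens on each side.

Lower means further towards the negative; at 1.0 kcal/mol or less apart, two reaction energies are too close to call; both reaction energies are defined alike: the difference between the separate, relaxed molecules of the two sides, with the left-hand side subtracted; the same structures, those optimised in the gas phase, are used in both media; neither the kind of energy nor the level changes: each number is an electronic reaction energy at B3LYP-D3(BJ)/def2-SVP.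

In the gas phase, -34.1 kcal/mol is computed as the reaction energy of the methyl member, -36.4 kcal/mol as that of the hydrogen member: a difference of 2.3 kcal/mol, and the hydrogen member lies lower.

The methyl member has a reaction energy of -32.6 kcal/mol in a conductor-like polarizable continuum model of acetonitrile, the hydrogen member one of -35.7 kcal/mol; the two differ by 3.1 kcal/mol, with the hydrogen member the lower.

The difference, the hydrogen member's reaction energy less the methyl member's, is what a formal exchange would cost or give: the hydrogen member's reaction forwards together with the methyl member's backwards.

The methyl member's reaction energy shifts by +1.5 kcal/mol between the gas phase and the conductor-like model of acetonitrile; the hydrogen member's shifts by +0.7 kcal/mol; the difference was -2.3 kcal/mol and becomes -3.1 kcal/mol: a change of 0.8 kcal/mol.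

From 468 reactions of this class 824 pairs were formed and counted: this change of medium shifts a reaction energy by 1.7 kcal/mol and the difference within a pair by 0.5 kcal/mol, median sizes; in eight pairs out of ten the difference changes by at most 1.1 kcal/mol; for the 551 pairs that can be ranked in the gas phase, the ranking in the conductor-like model of acetonitrile is the same in 502, reversed in 1 and too close to call in 48; this pair is part of that count.

In the case of one more pair from this class, the difference in the gas phase serves as the estimate in the conductor-like model of acetonitrile, to within 1.1 kcal/mol eight times out of ten; the ranking is kept in 502 of 551 ranked pairs; the 0.5 kcal/mol of a difference compares with 1.7 kcal/mol for a reaction energy on its own: at least double; agreement between the two settings is counted; the accuracy of the continuum model is a separate matter.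

Carried over unchanged, this pair's difference would be off by 0.8 kcal/mol, within the 1.1 kcal/mol allowed; and the hydrogen member keeps the lower reaction energy from the gas phase to the conductor-like model of acetonitrile.

How often such an estimate holds was counted on some computed cases of the class; for further cases it may hold less often.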